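`c1ccc([C:2]#[N+:5][S-:1])cc1.C/[CH:9]=[CH:6]/C`

Start with what sits on the reacting atoms. C2 carries a phenyl ring and is bound to N5, and N5 is bound to S1, which ends the chain. S1 bears a formal negative charge and N5 a formal positive one. On the alkene, C9 and C6 each carry one methyl group and one hydrogen. The drawn step is `c1ccc([C:2]#[N+:5][S-:1])cc1.C/[CH:9]=[CH:6]/C>>C[C@H:9]1[C:2](c2ccccc2)=[N:5][S:1][C@@H:6]1C`.

The step drawn here, read from left to right, is a 1,3-dipolar cycloaddition of a nitrile sulfide to an alkene.

The drawing tells you which bonds to watch. C2-C9 forms and S1-C6 forms. C9-C6 drops to a single bond. The product is a five-membered ring with sulfur and nitrogen side by side, and the phenyl group stays on the ring carbon that is double-bonded to nitrogen.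

How hard should this be? The forecaster reasoned that the linear carbon-nitrogen-sulfur unit would have to bend and would cost energy. The forecaster thought that the soft sulfur end and the phenyl group on C2 would keep the dipole reactive. The forecaster expected the fragile dipole and the weak pi bond of the alkene to make the reaction strongly downhill.

Now for figures, all of them belonging to one saddle point. Unless the sentence names something else, read every energy as electronic energy at ωB97M-V/def2-TZVP on geometries from B3LYP-D3(BJ)/def2-SVP in the gas phase and every barrier as measured from the separated molecules. The calculation arrives at a barrier that comes to 11.4 kcal/mol above the separated molecules, in electronic energy at ωB97M-V/def2-TZVP//B3LYP-D3(BJ)/def2-SVP in the gas phase. The blind forecast of 15.0 kcal/mol for the barrier in electronic energy above the separated molecules at ωB97M-V/def2-TZVP//B3LYP-D3(BJ)/def2-SVP in the gas phase was 3.6 kcal/mol too high.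

That figure is the bare electronic one, and a chemist quoting a barrier has other kinds to choose from. With zero-point energy included, the step shows a barrier that comes to 12.3 kcal/mol above the separated molecules, in electronic energy with zero-point energy at ωB97M-V/def2-TZVP//B3LYP-D3(BJ)/def2-SVP in the gas phase. The barrier, counted from the separated molecules, moves by 0.9 kcal/mol when electronic energy with zero-point energy takes the place of electronic energy at B3LYP-D3(BJ)/def2-SVP in the gas phase: the two values count as about the same.

The enthalpy of activation is the heat that has to go in, at constant pressure, to bring the starting molecules up to the saddle point. For this step the computed figure is a barrier that comes to 11.9 kcal/mol above the separated molecules, in enthalpy at ωB97M-V/def2-TZVP//B3LYP-D3(BJ)/def2-SVP in the gas phase. The barrier, counted from the separated molecules, moves by 0.5 kcal/mol when enthalpy takes the place of electronic energy at B3LYP-D3(BJ)/def2-SVP in the gas phase: the two values count as about the same.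

Free energy comes next, and the step shows a barrier that comes to 23.8 kcal/mol above the separated molecules, in free energy (harmonic, 1 atm) at ωB97M-V/def2-TZVP//B3LYP-D3(BJ)/def2-SVP in the gas phase. The barrier, counted from the separated molecules, rises by 12.4 kcal/mol when free energy (harmonic, 1 atm) takes the place of electronic energy at B3LYP-D3(BJ)/def2-SVP in the gas phase. Treating the low modes differently brings a barrier that comes to 24.5 kcal/mol above the separated molecules, in free energy (low modes after Grimme, 1 atm) at ωB97M-V/def2-TZVP//B3LYP-D3(BJ)/def2-SVP in the gas phase. The barrier, counted from the separated molecules, rises by 13.1 kcal/mol when free energy (low modes after Grimme, 1 atm) takes the place of electronic energy at B3LYP-D3(BJ)/def2-SVP in the gas phase. The standard state is the remaining choice, and here the step has a barrier that comes to 21.9 kcal/mol above the separated molecules, in free energy (harmonic, 1 M) at ωB97M-V/def2-TZVP//B3LYP-D3(BJ)/def2-SVP in the gas phase. Its low-mode partner is a barrier that comes to 22.6 kcal/mol above the separated molecules, in free energy (low modes after Grimme, 1 M) at ωB97M-V/def2-TZVP//B3LYP-D3(BJ)/def2-SVP in the gas phase.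

Now keep the structures and change the method. Level after level on the same structures (the saddle point and the minima on both sides, from B3LYP-D3(BJ)/def2-SVP), the barrier in electronic energy above the separated molecules in the gas phase reads 6.6 kcal/mol at B3LYP-D3(BJ)/def2-SVP, 13.0 kcal/mol at M06-2X/def2-TZVP, 13.2 kcal/mol at ωB97X-D/def2-TZVP and 11.4 kcal/mol at ωB97M-V/def2-TZVP. Against the method that supplied the geometries, going from B3LYP-D3(BJ)/def2-SVP to M06-2X/def2-TZVP//B3LYP-D3(BJ)/def2-SVP, in electronic energy in the gas phase, raises the barrier, counted from the separated molecules, by 6.4 kcal/mol. Likewise, going from B3LYP-D3(BJ)/def2-SVP to ωB97X-D/def2-TZVP//B3LYP-D3(BJ)/def2-SVP, in electronic energy in the gas phase, raises the barrier, counted from the separated molecules, by 6.6 kcal/mol.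

Where does the step lead? The path ends with a -45.8 kcal/mol reaction energy between the minima at the two ends of the path, in electronic energy at ωB97M-V/def2-TZVP//B3LYP-D3(BJ)/def2-SVP in the gas phase. The step also shows a -36.3 kcal/mol reaction energy between the minima at the two ends of the path, in electronic energy at B3LYP-D3(BJ)/def2-SVP in the gas phase. The calculation adds a -51.7 kcal/mol reaction energy between the separate, relaxed molecules of the two sides, in electronic energy at ωB97M-V/def2-TZVP//B3LYP-D3(BJ)/def2-SVP in the gas phase. The blind forecast of -47.0 kcal/mol for the reaction energy in electronic energy between the separate, relaxed molecules of the two sides at ωB97M-V/def2-TZVP//B3LYP-D3(BJ)/def2-SVP in the gas phase was 4.7 kcal/mol too high.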